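Student: What does this reaction do to its bonds, and how hard is it: `C(C=C(C)C)C/C(=C/[CH:5]=[CH:2]/C(=O)N1CCOCC1)C.o1[cH:1][cH:6][cH:8][cH:7]1>>[CH:6]1[C@H:1]2[C@@H:5]([C@H:2]([C@@H:7]([CH:8]=1)O2)C(=O)N1CCOCC1)/C=C(/CCC=C(C)C)C`?

Tutor: Look at the bonds. C5-C1 and C2-C7 have to form, and the drawing shows no bond breaking outright. C5-C2 falls to a single bond. In the furan ring, C1-C6 becomes single, C6-C8 rises to a double bond and C8-C7 turns into a single bond. In the product the ring oxygen bridges C1 and C7.

Read left to right, the step is a Diels-Alder reaction.

Now read the neighbours of the reacting atoms. C2 carries the carbonyl carbon of the morpholine amide. C5 carries the rest of the chain, which has another carbon-carbon double bond right next to C5. On the furan, C1 and C7 are the two carbons bonded to the ring oxygen.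

For what comes next, the charges and the Wiberg bond orders stem from GFN2-xTB. That leaves some open questions. Do the two new bonds have equal lengths at the saddle point? How much bonding does each one carry there? Which partner gives electrons, the substrate or the furan? And what does the step cost? The energies and coordinates are those of OrbMol v2, which is a neural network potential. The potential mimics ωB97M-V/def2-TZVPD. Energies and geometries both carry a correction from a small network trained on like steps at the potential's target DFT level.

Take the lengths. C5-C1 in the transition structure, 2.03 Å, is shorter than C2-C7, 2.14 Å. The new bonds carry a bond order of 0.41 for C5-C1 at the transition state and a bond order of 0.36 for C2-C7.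

What of the old bonds in that same picture? The alkene bond of the substrate shows a bond order of 1.37 for C5-C2. Around the furan ring the calculation shows a bond order of 1.29 for C1-C6, a bond order of 1.57 for C6-C8 and a bond order of 1.29 for C8-C7.

Next, the electrons. The furan has given up electron density at the transition state, and the substrate has taken up electron density at the transition state.

Now for the energy, where the measure is gas-phase electronic energy, from the two partners' complex.

How high is the climb? The computation gives a 27.9 kcal/mol barrier. And the balance of the whole step? Here it comes out as a -2.0 kcal/mol reaction energy, between the two end minima. One conformer and arrangement of the partners was followed, and a lower one may exist. The carbonyl group on the alkene lies under the diene (endo), and the other approach is not told here.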